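Here is the step I have to run: `C[C:9](=[CH2:1])[CH2:2][Se@:6](C)=[O:7]>>C[C:9]([CH2:1][O:7][Se:6]C)=[CH2:2]`.

At a glance the forecaster thought the carbon-selenium bond long and weak. Stretching it should cost little, the forecaster reasoned.

I read the drawing before going on. C9 carries a methyl group and is double bonded to C1. C9 is also joined to C2, and C2 is joined to Se6. Se6 carries a methyl group and is double bonded to O7. On the product side O7 is bonded to both C1 and Se6, and the double bond lies between C9 and C2. So C1-O7 forms and C2-Se6 breaks. C1-C9 drops to a single bond. C9-C2 rises to a double bond. Se6-O7 drops to a single bond. Counting from O7 through Se6, C2 and C9 to C1, the reacting atoms close a ring of five atoms. That settles the bonds for me.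

As drawn, from left to right, this step is a [2,3]-sigmatropic rearrangement of an allylic sulfoxide or selenoxide (the Mislow-Evans type).

Back to the forecaster. It reasoned that selenium would readily accommodate the forming and breaking partners. The forecaster judged that O7 would carry substantial negative character and attack C1 willingly. The forecaster argued, mistakenly, that the methyl group on C9 would help stabilise developing positive character at that carbon; an allyl unit carries such charge on its end carbons, here C1 and C2, not on the middle one. The forecaster reasoned that a weak carbon-selenium bond would be traded for a strong carbon-oxygen bond. It concluded that the step should be clearly exothermic. The forecaster inferred that such a step should have an early transition state. It pictured the C1-O7 distance at that point as still long. It expected C2-Se6 to be stretched only modestly from its normal length. It concluded that the weak bond, the willing oxygen and the energy gained should make the barrier low.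

That closes the forecast. I turn to the computed structures, one question at a time.

I start with the bond that breaks. The optimised structure has a C2-Se6 distance of 2.02 Å at the reactant end of the path. I move along the path to a C2-Se6 distance of 2.52 Å at the transition state. The forecast of 2.35 Å for C2-Se6 came out 0.17 Å too short.

Now the bond that forms. The calculation has a C1-O7 distance of 2.15 Å. The forecast of 2.15 Å for C1-O7 came out exactly right, which counts as a hit. The same bond ends with a C1-O7 distance of 1.43 Å at the product end of the path.

Distances are done. Next I look at the electrons. Here, charges are IAO charges and bond orders are Wiberg bond orders in the IAO basis, at B3LYP-D3(BJ)/def2-SVP. Selenium carries 1.09 e on Se6 at the reactant end of the path and 0.75 e on Se6 at the transition state. On the oxygen I write down -0.87 e on O7 at the reactant end of the path and -0.72 e on O7 at the transition state. The carbon that gains the oxygen shows -0.29 e on C1 at the reactant end of the path and -0.18 e on C1 at the transition state. The carbon that parts from selenium shows -0.40 e on C2 at the reactant end of the path and -0.30 e on C2 at the transition state.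

Then the bonds of the ring, at the saddle of the path. I note a C9-C2 bond order of 1.39 and a C1-C9 bond order of 1.50. Beside them stands an Se6-O7 bond order of 1.18. The bond that forms and the bond that breaks show a C1-O7 bond order of 0.32 and a C2-Se6 bond order of 0.40.

How far has each of these two come? C1-O7 has made 32% of its change in bond order. C2-Se6 has made 50% of its change in bond order. The two forming and breaking bonds have made 41% of their change in bond order on average. The blind forecast that the transition state would be early does not hold: the transition state is central. The path has a single stage.

The energy remains, and I take it last. Energies are given in electronic energy at ωB97M-V/def2-TZVP//B3LYP-D3(BJ)/def2-SVP in the gas phase and a barrier is counted from the minimum at the reactant end of the path, unless something else is named. The whole step comes with a reaction energy that comes to -14.9 kcal/mol in electronic energy between the minima at the two ends of the path at ωB97M-V/def2-TZVP//B3LYP-D3(BJ)/def2-SVP in the gas phase. The climb itself comes out as a barrier that comes to 18.6 kcal/mol in electronic energy above the minimum at the reactant end of the path at ωB97M-V/def2-TZVP//B3LYP-D3(BJ)/def2-SVP in the gas phase. The blind forecast of 12.0 kcal/mol for the barrier in electronic energy above the minimum at the reactant end of the path at ωB97M-V/def2-TZVP//B3LYP-D3(BJ)/def2-SVP in the gas phase came out 6.6 kcal/mol too low.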